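The task is to follow the reaction `CC(C)[C:1]#[N+:6][CH-:5][C:8](C)=[C:7](C)[CH3:9]>>CC(C)/[CH:1]=[N:6]/[CH:5]=[C:8](/C)[C:7](C)=[CH2:9]` from the reactant end to the product end, to locate its transition state and to state the height of its barrier.

On the left, C1 carries an isopropyl group and is triply bonded to N6, which holds the formal positive charge. The formal negative charge sits on C5, the carbon next to N6, which bears one hydrogen. C5 is bonded to C8, which bears a methyl group and is double-bonded to C7. C7 bears two methyl groups, and C9 is the carbon of one of them, with H9 among its hydrogens. The chain C9, C7, C8, C5, N6, C1 counts six heavy atoms, so H9 travels from one end of that chain to the other.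

The step drawn here, read from left to right, is a [1,6] shift of hydrogen from a methyl group, cis to the dipole on the far carbon of the vinyl group, to the nitrile carbon of a C-vinyl nitrile ylide, giving a 2-azatriene.

As drawn, H9-C9 breaks and H9-C1 is the new bond. In the same step, C9-C7 rises to a double bond, C8-C5 rises to a double bond, C7-C8 drops to a single bond, and C1-N6 drops from a triple to a double bond. On the right, C9 is a methylene end, C1 carries the former H9 beside its isopropyl group, and the drawing has a formal charge on no atom.

Here the level is B3LYP-D3(BJ)/def2-SVP in the gas phase, energies are told in electronic energy and a barrier is measured from the minimum at the reactant end of the path, save where something else is named. Throughout, the bond orders are of Wiberg's kind, in the IAO basis. Along the path the bonds change in one stage.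

The atom to look at is H9, with its distances to C1 and C9. At 4% of the stretch of the path in which the bonds change, the electronic energy at B3LYP-D3(BJ)/def2-SVP in the gas phase is 4.9 kcal/mol above the minimum at the reactant end of the path, with H9-C1 at 2.07 Å (bond order 0.06), H9-C9 at 1.12 Å (0.89).

Where does the transition state lie? The transition state is reached at 55% of the stretch of the path in which the bonds change.

How far have H9-C1 and H9-C9 come there, counted in bond order? At the transition state the two forming and breaking bonds stand, on average, at 41% of their change in bond order; under 40% counts as early and over 60% as late, so it is central; the per cent of the stretch measures something else, the place on the way.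

How high is the barrier? The computed climb comes to a barrier of 10.0 kcal/mol in electronic energy above the minimum at the reactant end of the path at B3LYP-D3(BJ)/def2-SVP in the gas phase. Beside it stands a barrier of 13.5 kcal/mol in electronic energy above the minimum at the reactant end of the path at ωB97M-V/def2-TZVP//B3LYP-D3(BJ)/def2-SVP in the gas phase.

At the saddle point the bonds to read are again H9-C1 and H9-C9. At 55% of the stretch of the path in which the bonds change, the electronic energy at B3LYP-D3(BJ)/def2-SVP in the gas phase is 10.0 kcal/mol above the minimum at the reactant end of the path, with H9-C1 at 1.45 Å (bond order 0.38), H9-C9 at 1.29 Å (0.55).

The path goes on beyond the point at 55% of that stretch: the energy there is still 30.9 kcal/mol above the minimum at the product end of the path. The calculation gives a reaction energy of -20.9 kcal/mol in electronic energy between the minima at the two ends of the path at B3LYP-D3(BJ)/def2-SVP in the gas phase.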